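`C1COC(/[C:6](=[O+:9]/[O-:8])[CH:7]2OCCO2)O1`

Two dioxolane rings sit on one carbon, C6, in the step drawn as `C1COC(/[C:6](=[O+:9]/[O-:8])[CH:7]2OCCO2)O1>>C1COC([C:6]([O:9][OH:8])=[C:7]2OCCO2)O1`. The step drawn here, read from left to right, is a 1,4-shift of a hydrogen from the syn alkyl group of a carbonyl oxide to its end oxygen. Each dioxolane is a five-membered ring of two oxygens and three carbons. On the left stands the carbonyl oxide: C6 is double-bonded to O9, which carries the formal plus charge, and O9 is single-bonded to O8, which carries the formal minus charge. C7 is the ring carbon between the two oxygens of one dioxolane; it is bonded to C6 and carries H7. The three partners of C6 are O9, C7 and the matching ring carbon of the other dioxolane. On the right stands a hydroperoxide with no formal charges, its O9 bonded to C6 and to O8. The new bond is H7-O8, and H7-C7 is lost. C7-C6 rises to a double bond, and C6-O9 drops to a single bond. The product is an alkene with C6 and C7 as its two double-bonded carbons. C7 has no hydrogen on this side: its partners are the two ring oxygens and C6. The peroxide chain and the second dioxolane sit on C6.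

The geometries come from B3LYP-D3(BJ)/def2-SVP and stay the same at both levels; each reaction energy is taken between the reactant and the product, each at its lowest located minimum; electronic energies in the gas phase are used throughout. For this step the calculation gives a reaction energy of -32.8 kcal/mol at M06-2X/def2-TZVP and of -31.6 kcal/mol at ωB97M-V/def2-TZVP: a shift of +1.2 kcal/mol. Over 62 counted steps of this class, the shift has its median at +1.7 kcal/mol; +1.3 kcal/mol to +2.2 kcal/mol holds eight of ten; this step, one of those counted, lies under that span. As to a further step of the class, the estimate of the reaction energy at ωB97M-V/def2-TZVP is the value at M06-2X/def2-TZVP plus 1.7 kcal/mol, allowing 0.5 kcal/mol, as far as that span reaches from the median; such a margin covers the move from one level to the other and says nothing of the error left at the second. Applied to this step, the rule turns -32.8 kcal/mol into -31.1 kcal/mol (plus 1.7 kcal/mol); the value computed at ωB97M-V/def2-TZVP is -31.6 kcal/mol, 0.5 kcal/mol away, inside the margin; a step beyond the span's end nearer the median can still lie inside the margin, which is the span's longer side.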